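`C[Si](C)(C)C[C:5]1=[CH:4][N:8](C)[C:6](=[O:7])[C:9]1=O`

Look at what sits on the ring before anything else: N8 carries a methyl group, C5 carries a trimethylsilylmethyl group through its methylene carbon, and C4 carries one hydrogen: `C[Si](C)(C)C[C:5]1=[CH:4][N:8](C)[C:6](=[O:7])[C:9]1=O>>C[Si](C)(C)C[C:5](/[CH:4]=[N:8]/C)=[C:9]=O.[C-:6]#[O+:7]`. The step drawn here, read from left to right, is a loss of carbon monoxide from a pyrrole-2,3-dione to an imidoylketene.

What is the molecule on the left? It is a ring of five atoms. C6 stands between N8 and C9 and bears O7 as a carbonyl oxygen, C9 bears the second carbonyl oxygen and is bonded to C5, and C5 is drawn double to C4, which closes the ring at N8.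

And on the right? You see two separate molecules: an open chain that is an imine and a ketene at once, and carbon monoxide, made of C6 and O7 with a formal minus charge on C6 and a formal plus charge on O7.

Which bonds are gone? Two break, N8-C6 and C6-C9, and both belong to C6. Which are new? No pair of atoms that is unbonded on the left is bonded on the right. Instead, N8-C4 rises to a double bond, which gives the imine. C5-C4 drops to a single bond. C9-C5 rises to a double bond, which gives the ketene. C6-O7, drawn double on the left, is drawn triple on the right.

The geometries come from B3LYP-D3(BJ)/def2-SVP and stay the same at both levels; by reaction energy is meant the difference between the separate, relaxed molecules of the two sides; electronic energies in the gas phase are used throughout. The reaction energy of this step is 39.8 kcal/mol at B3LYP-D3(BJ)/def2-SVP, 30.1 kcal/mol at ωB97M-V/def2-TZVP, a shift of -9.7 kcal/mol. Among the 226 steps counted for this class, the shift has its median at -10.5 kcal/mol; -11.2 kcal/mol to -9.6 kcal/mol holds eight of ten; this step, one of those counted, lies inside that span. For a further step in this class, its reaction energy at B3LYP-D3(BJ)/def2-SVP less 10.5 kcal/mol stands for the one at ωB97M-V/def2-TZVP, allowing 0.9 kcal/mol, that span's farthest reach from its median; the margin is on the shift between the two levels alone, not on how accurate either level is. Worked on this step, 39.8 kcal/mol less 10.5 kcal/mol makes 29.3 kcal/mol, where ωB97M-V/def2-TZVP gives 30.1 kcal/mol; the two values lie 0.8 kcal/mol apart, inside the margin.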